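Question: how does the four-membered ring of `CC1(N)CC(=O)N1` come apart into `[H]/N=C(/C)N` and `C=C=O`, how high is the barrier, and what does the saddle point look like?

The forecaster could see the drawn structures, the list of bonds that change, and the level and medium asked for; it could see no energy, no length and no bond order. With labels the step is `C[C:4]1(N)[NH:5][C:1](=O)[CH2:3]1>>[H]/[N:5]=[C:4](/C)N.O=[C:1]=[CH2:3]`. The ring as drawn consists of C4, N5, C1 and C3. C4 carries a methyl group and an exocyclic amino group, C1 carries the carbonyl oxygen, and C3 is a methylene carbon. Two ring bonds lie opposite each other. C4-C3 breaks and N5-C1 breaks. In the products C4-N5 rises to a double bond, and C3-C1 rises to a double bond. No new bond appears.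

The forecaster reasoned that a four-centre ring opening of this kind would be uneven, with one bond largely gone and the other only loosened. It reasoned that positive charge growing on C4 would be spread over the two nitrogen lone pairs next to it. The forecaster thought that negative charge left on C3 would be passed on to the carbonyl oxygen. C4-C3 was therefore expected to be stretched a long way at the saddle point. The forecaster argued that N5-C1 should be reinforced by its amide character, and that it would lengthen only a little. The barrier was expected to reflect the cost of cleaving a carbon-carbon bond in a four-centre process against a still intact amide, and the forecaster thought that ring opening and the charge stabilisation at C4 would offset part of that cost. The forecaster judged that one bond mostly gone and one just starting should average out to a central saddle point.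

Now the geometry. At the saddle point the reacting atoms form a ring of four atoms. The path starts with C4-C3 measuring 1.58 Å at the reactant end of the path and N5-C1 measuring 1.37 Å. The optimised saddle point then has C4-C3 measuring 2.48 Å at the transition state. For this carbon-carbon distance, the forecast of 2.20 Å for C4-C3 came out 0.28 Å too short. The amide bond appears there as N5-C1 measuring 1.51 Å. The forecast of 1.65 Å for N5-C1 came out 0.14 Å too long, which counts as a hit.

How far has each bond come? A word on the quantities used: the charges are IAO charges and the bond orders are of Wiberg's kind, in the IAO basis, at B3LYP-D3(BJ)/def2-SVP. In these terms the calculation finds a bond order of 0.28 for C4-C3 at the transition state and a bond order of 0.84 for N5-C1. Expressed as progress, C4-C3 stands at 70% of its change in bond order, while N5-C1 stands at 29% of its change in bond order. The two bonds that go toward double bonds show a bond order of 1.35 for C3-C1 and a bond order of 1.07 for C4-N5. The mean completes this part of the answer: on average the two breaking bonds stand at 50% of their change in bond order. On where the saddle point lies along the path, the blind forecast that the transition state would be central holds: the saddle point is central.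

The height remains. As a convention, barriers are counted from the minimum at the reactant end of the path; unless something else is named they are given in electronic energy, in the gas phase, at ωB97M-V/def2-TZVP//B3LYP-D3(BJ)/def2-SVP. The overall change along the step is a 21.2 kcal/mol reaction energy in electronic energy between the minima at the two ends of the path at ωB97M-V/def2-TZVP//B3LYP-D3(BJ)/def2-SVP in the gas phase. The geometry level itself yields a barrier in electronic energy above the minimum at the reactant end of the path at B3LYP-D3(BJ)/def2-SVP in the gas phase that comes to 42.1 kcal/mol. A second functional returns a barrier in electronic energy above the minimum at the reactant end of the path at M06-2X/def2-TZVP//B3LYP-D3(BJ)/def2-SVP in the gas phase that comes to 44.3 kcal/mol. The reference value is a barrier in electronic energy above the minimum at the reactant end of the path at ωB97M-V/def2-TZVP//B3LYP-D3(BJ)/def2-SVP in the gas phase that comes to 46.0 kcal/mol. As to this height, the blind forecast of 36.0 kcal/mol for the barrier in electronic energy above the minimum at the reactant end of the path at ωB97M-V/def2-TZVP//B3LYP-D3(BJ)/def2-SVP in the gas phase came out 10.0 kcal/mol too low.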